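`FC(F)(F)[C@@H:3]([CH:2]=[CH2:1])[O:7][C:9](C(F)(F)F)=[NH:8]`

The bond to be made is N8-C1 and the bond to be broken is O7-C3, in the reaction `FC(F)(F)[C@@H:3]([CH:2]=[CH2:1])[O:7][C:9](C(F)(F)F)=[NH:8]>>FC(F)(F)/[CH:3]=[CH:2]/[CH2:1][NH:8][C:9](C(F)(F)F)=[O:7]`. The step drawn here, read from left to right, is a [3,3]-sigmatropic rearrangement of an allylic imidate to an amide (the Overman type).

What is the starting molecule? It is an open chain with no ring as drawn. C3 is a stereocentre: it bears one hydrogen, a trifluoromethyl group, O7 and C2. C2 and C1 make up a vinyl group, and C1 is its terminal methylene carbon. O7 links C3 to C9. C9 bears a second trifluoromethyl group and a double bond to N8, and N8 carries one hydrogen.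

Which atoms take part? There are six: C1, C2, C3, O7, C9 and N8, in an unbranched run along the drawn bonds. C1 and N8, the two ends of that run, are the atoms of the new bond, and O7-C3 stands in its middle. No bond to either trifluoromethyl group changes. At the saddle point the reacting atoms form a ring of six atoms, a chair.

What is new in the amide `[O:7]=[C:9]([NH:8][CH2:1]/[CH:2]=[CH:3]/C(F)(F)F)C(F)(F)F`? C1 now bears N8 and two hydrogens, and C2-C1 drops to a single bond. C3-C2 rises to a double bond, drawn trans, and C3 bears the trifluoromethyl group and one hydrogen, so it is a stereocentre no longer. C9-O7 rises to a double bond, a carbonyl group, and N8-C9 drops to a single bond. N8 keeps its one hydrogen and now bears C1 and C9 through single bonds.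

Barriers from the reactant at its lowest located minimum, in electronic energy, in the gas phase, on geometries optimised at B3LYP-D3(BJ)/def2-SVP. This step's barrier reads 36.0 kcal/mol at B3LYP/def2-SVP and 33.5 kcal/mol at B3LYP-D3(BJ)/def2-SVP, a move by -2.5 kcal/mol. Its class, 85 steps computed alike, has a median of -3.4 kcal/mol for that change, with eight of ten from -5.6 kcal/mol to -2.1 kcal/mol: this step lies inside that span. For a next step of this class computed alike: add the class's median to the barrier at B3LYP/def2-SVP and allow for 2.2 kcal/mol: so near the sum came to the barrier at B3LYP-D3(BJ)/def2-SVP in eight of ten or more of these steps. For this step too the sum came within the allowance: 32.6 kcal/mol, 0.9 kcal/mol from its barrier at B3LYP-D3(BJ)/def2-SVP.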